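The forecaster could see the drawn structures, the bonds that change, the level and the medium. It could see no number of the calculation. I start from the same place: `C/[N:7]=[N+:2](\C)[N-:1]c1cc(F)cc(F)c1.C[C:6]#[CH:3]>>C[N:7]1[N:2](C)[N:1](c2cc(F)cc(F)c2)[CH:3]=[C:6]1C`. As drawn, from left to right, this step is a 1,3-dipolar cycloaddition of an azimine to an alkyne. Partner A is `C/[N:7]=[N+:2](\C)[N-:1]c1cc(F)cc(F)c1`, which bears N1, N2 and N7, and partner B is `[CH:3]#[C:6]C`, which bears C3 and C6.

Let me read the drawing. N1 carries the formal negative charge and the difluorophenyl ring. N2 carries the formal positive charge and a methyl group. N7 is double-bonded to N2 and carries a methyl group. In the alkyne, C3 bears the hydrogen and C6 bears the methyl group. N7-C6 forms and N1-C3 forms, and that closes a five-membered ring of three nitrogens and two carbons. The triple bond becomes the ring double bond, and the N7-N2 double bond becomes a single bond.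

The forecaster reasoned that N1 would stay the nucleophilic end in spite of the aryl ring. It reasoned that the methyl group on C6 would push electron density toward C3. The forecaster expected C3 to be the carbon best suited to accept N1. It expected N7-C6, with a methyl group on each end, to be the longer forming bond. It guessed a length for each forming bond as well. The forecaster thought both partners would need to distort before bonding paid off. It guessed a barrier on that ground, counted from the complex of the two partners. It reasoned that a strongly exothermic step with an alkyne that had to bend would have a central transition state.

Now I turn to the calculation. The path runs in one stage. I take the forming bonds one at a time. The optimised structure has N7-C6 at 2.21 Å at the transition state. The forecast of 2.38 Å for N7-C6 came out 0.17 Å too long. The other forming bond comes next. The calculation gives N1-C3 at 2.12 Å. The forecast of 2.12 Å for N1-C3 came out exactly right, which counts as a hit. For scale I go to the finished ring, which has N7-C6 at 1.40 Å at the product end of the path and N1-C3 at 1.44 Å.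

I want a second measure beside the lengths. Charges are IAO charges and bond orders are Wiberg bond orders in the IAO basis, at B3LYP-D3(BJ)/def2-SVP. How far have the bonds come? The new bonds show an N7-C6 bond order of 0.31 at the transition state and an N1-C3 bond order of 0.34. In partner A the nitrogen chain shows an N7-N2 bond order of 1.34 and an N2-N1 bond order of 1.24. Partner B shows a C6-C3 bond order of 2.47. Now I measure the new bonds against the product. N7-C6 has covered 28% of the way to its product bond order at the transition state, and N1-C3 has covered 34% of the way to its product bond order. On average the two forming bonds stand at 31% of their change in bond order. The blind forecast that the transition state would be central does not hold: the transition state is early.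

I turn to the partners themselves. Which frontier pairing has the smaller gap? The gap from the HOMO of partner A to the LUMO of partner B at B3LYP-D3(BJ)/def2-SVP, 7.0 eV, is larger than the gap from the HOMO of partner B to the LUMO of partner A at B3LYP-D3(BJ)/def2-SVP, 5.5 eV.

Energies come next, and they need a convention. Barriers are counted from the complex of the two partners; unless something else is named they are given in electronic energy with zero-point energy, in the gas phase, at ωB97M-V/def2-TZVP//B3LYP-D3(BJ)/def2-SVP. What does each partner pay in distortion? The electronic distortion energy of partner B at B3LYP-D3(BJ)/def2-SVP in the gas phase, 11.1 kcal/mol, is larger than that of partner A, 7.9 kcal/mol. Against that cost stands an electronic interaction energy of -9.1 kcal/mol between the two distorted partners at the transition state at B3LYP-D3(BJ)/def2-SVP in the gas phase. The step closes with a reaction energy in electronic energy with zero-point energy between the minima at the two ends of the path at ωB97M-V/def2-TZVP//B3LYP-D3(BJ)/def2-SVP in the gas phase that comes to -49.2 kcal/mol.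

Last comes the climb from the complex, level by level. Keeping the structures of the saddle point and of the minima on both sides as B3LYP-D3(BJ)/def2-SVP gave them, the barrier in electronic energy with zero-point energy above the complex of the two partners in the gas phase is 19.2 kcal/mol at B3LYP-D3(BJ)/def2-SVP, 22.3 kcal/mol at M06-2X/6-311+G(d,p), 20.5 kcal/mol at M06-2X/6-31G(d), 24.3 kcal/mol at ωB97X-D/def2-TZVP and 22.7 kcal/mol at ωB97M-V/def2-TZVP. The blind forecast of 17.0 kcal/mol for the barrier in electronic energy with zero-point energy above the complex of the two partners at ωB97M-V/def2-TZVP//B3LYP-D3(BJ)/def2-SVP in the gas phase came out 5.7 kcal/mol too low.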